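What changes in the step `C=CC[N+:9](=[CH2:7])[O-:8].O=C[CH:1]=[CH2:2]>>C=CC[N:9]1[CH2:7][CH2:2][C@H:1](C=O)[O:8]1`, how high is its barrier, where does that barrier stand among the steps of its class, and what does it give for a next step of the class?

C7-C2 and O8-C1 have to be made, while C7-N9 and C2-C1 each drop to a single bond. No bond is broken outright: every atom stays attached to the neighbours it has in the two reactants.

As drawn, from left to right, this step is a 1,3-dipolar cycloaddition of a nitrone to an alkene.

The nitrone `C=CC[N+:9](=[CH2:7])[O-:8]` supplies three reacting atoms. C7 is a methylene end, double-bonded to N9. N9 carries the formal positive charge and the allyl group. O8 carries the formal negative charge and is singly bonded to N9. The allyl group has a carbon-carbon double bond of its own, which stands outside the reacting atoms and is untouched in the product as drawn.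

The alkene is acrolein, `[CH2:2]=[CH:1]C=O`, which supplies two reacting atoms. C2 is its methylene end, and C1 bears one hydrogen and the formyl group. The pairing as drawn joins the methylene end of the nitrone to the methylene end of the alkene, and joins the oxygen of the nitrone to the carbon that bears the formyl group.

At the saddle point the reacting atoms form a ring of five atoms, and the shape is exo, with the formyl group s-cis to the reacting C2-C1 double bond.

The product `C=CC[N:9]1[CH2:7][CH2:2][C@H:1](C=O)[O:8]1` is an isoxazolidine, with a new five-membered ring that holds both new bonds. C1 now bears O8, the formyl group and its hydrogen, and is a stereocentre as drawn. N9 is neutral and still bears the allyl group, and both formal charges are gone.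

On geometries from B3LYP-D3(BJ)/def2-SVP throughout: electronic energies in the gas phase, with barriers from the complex of the two partners. From the separated molecules this step's barrier at B3LYP-D3(BJ)/def2-SVP reads 0.7 kcal/mol; they first bind to a complex 7.9 kcal/mol below them, and from that complex the barriers here are counted. The depth of the complex is no sharp number here: in a double-zeta basis close partners borrow each other's basis functions, and that lowers both the complex and the transition state by a few kcal/mol against the separated molecules. +4.2 kcal/mol: by so much this step's barrier moves from B3LYP-D3(BJ)/def2-SVP, 8.6 kcal/mol, to ωB97M-V/def2-TZVP, 12.8 kcal/mol. In its class, 386 steps computed alike, the same change comes to +2.8 kcal/mol in the median and to between +1.4 kcal/mol and +4.1 kcal/mol in eight of ten: this step lies over the upper end of that span. A next step of this class computed alike: its barrier at B3LYP-D3(BJ)/def2-SVP plus the class's median, give or take 1.4 kcal/mol, is what to expect at ωB97M-V/def2-TZVP: it held in eight of ten or more of these steps. For this step too the sum came within the allowance: 11.4 kcal/mol, 1.4 kcal/mol from its barrier at ωB97M-V/def2-TZVP; the allowance is the longer of the span's two sides, so a step beyond the span's nearer end can still lie within the allowance; with nothing added the two barriers lie 4.2 kcal/mol apart; this step is itself among the 386 steps counted.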